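In `CCC/[C:5](C)=[S+:7]/[O-:2].CC[C:1]#[CH:3]>>CCC[C@@:5]1(C)[S:7][O:2][CH:3]=[C:1]1CC`, C5 carries a propyl and a methyl group, C1 carries an ethyl group, and C3 carries a single hydrogen. C5 is double-bonded to S7, and S7 bears O2; formally, S7 is positive and O2 negative. As drawn, from left to right, this step is a 1,3-dipolar cycloaddition of a sulfine (a thiocarbonyl oxide) to an alkyne. Partner A is `CCC/[C:5](C)=[S+:7]/[O-:2]`, which bears O2, C5 and S7, and partner B is `[CH:3]#[C:1]CC`, which bears C1 and C3.

Two bonds form, C5-C1 and O2-C3. C5-S7 drops to a single bond, and the triple bond between C1 and C3 becomes a ring double bond. The product holds a ring of five atoms in the sequence C5, S7, O2, C3, C1, so S7 and O2 remain neighbours and C5 keeps both of its alkyl groups.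

From these structures the forecaster reasoned that the substituents on C5 and C1 would push the barrier up. The forecaster assumed that an alkyne would be a stiffer, less polarizable partner than an alkene. The forecaster argued that C5 would offer the larger frontier-orbital amplitude for donation. The new carbon-carbon bond should therefore run ahead at the transition state, and O2-C3 should trail at the greater distance.

The transition state comes next. The optimised saddle point has 2.29 Å for C5-C1 and 2.09 Å for O2-C3 at the transition state. For the carbon-carbon distance, the forecast of 2.20 Å for C5-C1 came out 0.09 Å too short, which counts as a hit. The forecast of 2.35 Å for O2-C3 came out 0.26 Å too long.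

By bond order is meant the Wiberg bond order in the IAO basis, by charge the IAO charge, at B3LYP-D3(BJ)/def2-SVP. How far has each new bond come? C5-C1 has covered 32% of the way to its product bond order at the transition state, and O2-C3 has covered 29% of the way to its product bond order. The blind forecast that C5-C1 would be further along than O2-C3 at the transition state does not hold: C5-C1 and O2-C3 are about equally far along at the transition state. The bonds drawn in the partners appear as C5-S7 with a bond order of 1.30 at the transition state, C1-C3 with a bond order of 2.47 and S7-O2 with a bond order of 1.13. The saddle point has a single imaginary frequency of 454i cm-1, and C5-C1 makes up 52% of the stretching of the two forming bonds in the imaginary mode. The saddle point is early, and the path has a single stage.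

The height of the barrier is the next question. Energies are given in electronic energy at ωB97M-V/def2-TZVP//B3LYP-D3(BJ)/def2-SVP in the gas phase, unless something else is named, and a barrier is counted from the complex of the two partners. The calculation gives a barrier of 29.4 kcal/mol in electronic energy above the complex of the two partners at ωB97M-V/def2-TZVP//B3LYP-D3(BJ)/def2-SVP in the gas phase. The blind forecast of 22.0 kcal/mol for the barrier in electronic energy above the complex of the two partners at ωB97M-V/def2-TZVP//B3LYP-D3(BJ)/def2-SVP in the gas phase came out 7.4 kcal/mol too low.

Which pair of frontier orbitals lies closer in energy? The gap from the HOMO of partner B to the LUMO of partner A at B3LYP-D3(BJ)/def2-SVP, 5.6 eV, is smaller than the gap from the HOMO of partner A to the LUMO of partner B at B3LYP-D3(BJ)/def2-SVP, 7.4 eV. What does it take to bend each partner into shape? The electronic distortion energy of partner B at B3LYP-D3(BJ)/def2-SVP in the gas phase, 10.9 kcal/mol, is smaller than that of partner A, 17.3 kcal/mol, and the bent partners meet with an electronic interaction energy of -11.5 kcal/mol between the two distorted partners at the transition state at B3LYP-D3(BJ)/def2-SVP in the gas phase.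

Where does the step end? The closed ring comes with a -43.4 kcal/mol reaction energy in electronic energy between the minima at the two ends of the path at ωB97M-V/def2-TZVP//B3LYP-D3(BJ)/def2-SVP in the gas phase.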